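Study notes, one cycloaddition step, starting from the drawing: `CS/[CH:4]=[CH:2]/[CH:6]=[CH2:3].O=C1C[C:1](=[CH2:7])C(=O)O1>>CS[C@@H:4]1[CH:2]=[CH:6][CH2:3][C@:1]2(CC(=O)OC2=O)[CH2:7]1`. On the left, the chain runs C4, C2, C6, C3, with a methylthio group on C4 and a bare methylene end at C3. In the other partner, C1 sits in a five-membered anhydride ring, with a ring carbonyl carbon directly next to it and the exocyclic methylene C7 attached by a double bond.

As drawn, from left to right, this step is a Diels-Alder reaction.

Two bonds form: C3-C1 and C4-C7. C1-C7, C2-C4 and C3-C6 each drop to a single bond, and C6-C2 rises to a double bond. In the product, C1 belongs to both the new six-membered ring and the anhydride ring.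

The forecaster reasoned that the methylthio group on C4 would raise the frontier electrons of the diene. The forecaster expected the anhydride carbonyl on C1 to withdraw electron density from the alkene. With that pairing, the barrier should be lower than for an unactivated pair. The forecaster expected the quaternary centre forming at C1 to cost something. For the overall energy, the forecaster reasoned that two pi bonds would become two sigma bonds. The forecaster expected the step to run downhill. Lost conjugation between the exocyclic alkene and the carbonyl should temper that slightly.

Before any energy, the convention: barriers are counted from the separated molecules; unless something else is named they are given in electronic energy, in the gas phase, at ωB97M-V/def2-TZVP//B3LYP-D3(BJ)/def2-SVP. This saddle point has a barrier of 16.5 kcal/mol in electronic energy above the separated molecules at ωB97M-V/def2-TZVP//B3LYP-D3(BJ)/def2-SVP in the gas phase. The blind forecast of 18.0 kcal/mol for the barrier in electronic energy above the separated molecules at ωB97M-V/def2-TZVP//B3LYP-D3(BJ)/def2-SVP in the gas phase lies 1.5 kcal/mol over the calculated value and counts as a hit.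

The same saddle point also has a barrier of 22.2 kcal/mol in electronic energy above the complex of the two partners at ωB97M-V/def2-TZVP//B3LYP-D3(BJ)/def2-SVP in the gas phase. The gap between the two zeros can also be read at the level that made the geometries. Counted from the complex of the two partners the barrier in electronic energy at B3LYP-D3(BJ)/def2-SVP in the gas phase is 8.8 kcal/mol higher than counted from the separated molecules. The depth of the complex is no sharp number here: in a double-zeta basis close partners borrow each other's basis functions, and that lowers both the complex and the transition state by a few kcal/mol against the separated molecules.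

Now the method changes. Keeping the structures of the saddle point and of the minima on both sides as B3LYP-D3(BJ)/def2-SVP gave them, the barrier in electronic energy above the separated molecules in the gas phase is 10.1 kcal/mol at B3LYP-D3(BJ)/def2-SVP, 21.8 kcal/mol at B3LYP/6-31G(d), 15.9 kcal/mol at M06-2X/def2-TZVP, 15.7 kcal/mol at ωB97X-D/6-311+G(d,p) and 16.5 kcal/mol at ωB97M-V/def2-TZVP. Each of these can also be read as a shift from the level that made the geometries. Among the shifts, going from B3LYP-D3(BJ)/def2-SVP to B3LYP/6-31G(d)//B3LYP-D3(BJ)/def2-SVP, in electronic energy in the gas phase, raises the barrier, counted from the separated molecules, by 11.7 kcal/mol. Next, going from B3LYP-D3(BJ)/def2-SVP to M06-2X/def2-TZVP//B3LYP-D3(BJ)/def2-SVP, in electronic energy in the gas phase, raises the barrier, counted from the separated molecules, by 5.9 kcal/mol, and going from B3LYP-D3(BJ)/def2-SVP to ωB97X-D/6-311+G(d,p)//B3LYP-D3(BJ)/def2-SVP, in electronic energy in the gas phase, raises the barrier, counted from the separated molecules, by 5.7 kcal/mol.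

Last, where the step leads. The step ends with a reaction energy of -34.3 kcal/mol in electronic energy between the minima at the two ends of the path at ωB97M-V/def2-TZVP//B3LYP-D3(BJ)/def2-SVP in the gas phase. The same path also carries a reaction energy of -27.9 kcal/mol in electronic energy between the minima at the two ends of the path at B3LYP-D3(BJ)/def2-SVP in the gas phase. The two sides show a reaction energy of -46.1 kcal/mol in electronic energy between the separate, relaxed molecules of the two sides at ωB97M-V/def2-TZVP//B3LYP-D3(BJ)/def2-SVP in the gas phase. The blind forecast of -36.0 kcal/mol for the reaction energy in electronic energy between the separate, relaxed molecules of the two sides at ωB97M-V/def2-TZVP//B3LYP-D3(BJ)/def2-SVP in the gas phase lies 10.1 kcal/mol over the calculated value.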